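`N=[C:4]=[O:1].O[C:9]#[CH:3]`

Two bonds have to be made, C9-C4 and C3-O1, and no bond of either partner is cut outright. The partners are `N=[C:4]=[O:1]` and `O[C:9]#[CH:3]`. In the former, C4 carries a double bond to O1 on one side and a double bond to nitrogen on the other. In the latter, C9 bears the hydroxyl group and is joined by a triple bond to C3, which carries a hydrogen atom. The product is `[H]/N=[C:4]1/[O:1][CH:3]=[C:9]1O`, a ring of four atoms in which C4 is linked to O1, O1 to C3, C3 to C9, and C9 back to C4. The nitrogen stays outside the ring, still doubly bonded to C4, and the hydroxyl group stays on C9. Reading the drawn structures side by side, C4-O1 drops to a single bond. The triple bond C9-C3 is drawn as a double bond in the product. The reacting atoms C4, O1, C3 and C9 form a ring of four atoms at the transition state.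

The drawings leave several things open. Do the two new bonds close in one stage? Which of them has come further at a given point of the path? Where along the path does the transition state lie, and how high is it?

To follow the changes a measure of bonding is needed: the bond orders are of Wiberg's kind, in the IAO basis. For the energies a convention is needed as well: barriers are counted from the complex of the two partners; unless something else is named they are given in electronic energy, in the gas phase, at B3LYP-D3(BJ)/def2-SVP.

The walk begins at the reactant end, where the things to look at are the two gaps that must close, the one between the carbon atoms and the one between carbon and oxygen. The calculation finds that at 3% of the stretch of the path in which the bonds change the electronic energy at B3LYP-D3(BJ)/def2-SVP in the gas phase is 31.2 kcal/mol above the complex of the two partners, with C9-C4 at 2.18 Å (bond order 0.10), C3-O1 at 2.44 Å (0.02).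

What is the position of the saddle point on this stretch? In the computed path, the transition state comes at 46% of the stretch of the path in which the bonds change. Its height is the next question. The climb to it comes out as a 61.1 kcal/mol barrier in electronic energy above the complex of the two partners at B3LYP-D3(BJ)/def2-SVP in the gas phase. A single-point energy on the same geometry yields a 64.9 kcal/mol barrier in electronic energy above the complex of the two partners at ωB97M-V/def2-TZVP//B3LYP-D3(BJ)/def2-SVP in the gas phase.

Beyond the saddle point, the thing to look at is again the pair of new contacts, now on the product side, and in particular the carbon-oxygen contact that closes the ring. There, at 72% of the stretch of the path in which the bonds change the electronic energy at B3LYP-D3(BJ)/def2-SVP in the gas phase is 45.4 kcal/mol above the complex of the two partners, with C9-C4 at 1.51 Å (bond order 0.92), C3-O1 at 1.99 Å (0.70).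

The number of stages remains to be settled. According to the computed profile, the path has a single stage. Within it, how do the two new bonds stand to each other in sequence? As for the sequence, along the path C3-O1 lags behind C9-C4.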